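A: The forecaster could see the structures and which bonds change, and it could see no computed number. The reaction as drawn is `c1c(=O)[n:4]2[CH:5][C@@H](OC)Sc2c(c1Cc1cccc2c1cccc2)-c1cccs1.[CH:3](C#N)=[CH2:7]>>N#C[CH:3][CH2:7][C@@H:5]1[n:4]2c(=O)cc(c(-c3cccs3)c2S[C@@H]1OC)Cc1c2c(cccc2)ccc1`.

B: What can be read off that drawing?

A: C5 is the radical carbon, bonded to N4 in the five-membered ring. C7 is the methylene end of the acrylonitrile, and C3 bears the cyano group. The new bond is C5-C7, and the product carries its radical on C3.

B: Name the step.

A: As drawn, the step is an attack of a carbon radical on an alkene that bears an acceptor group.

B: How did the forecaster read the radical?

A: The forecaster reasoned that the lone pair on N4 would donate into the singly occupied orbital at C5. The forecaster judged the radical moderately stabilised and fairly nucleophilic. Polar charge transfer into the alkene should help the transition state. A new carbon-carbon single bond in place of a pi bond should make the step clearly exothermic, and that should mean an early transition state with a long forming bond.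

B: Was anything expected to work against the addition?

A: The forecaster reasoned that losing the stabilisation at C5 on pyramidalisation would raise the barrier above that of a simple alkyl radical. The forecaster thought the methoxy group and the pyridone carbonyl group would hinder the approach. The forecaster argued that acrylonitrile would bind to the large pyridone surface and that part of this binding would be given up at the transition state.

B: Then on to the calculation. What are its terms?

A: For this step, gas-phase electronic energy is meant, measured from the complex of both partners. Both energies and geometries were taken from a neural network potential named OrbMol v2.

B: How high is the climb?

A: The calculation arrives at a 6.9 kcal/mol barrier. The blind guess of 9.0 kcal/mol for the barrier was 2.1 kcal/mol too high. A single conformer and arrangement of the partners was followed, and a lower one is not ruled out.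

B: And the energy of the whole step?

A: Next comes a -21.7 kcal/mol reaction energy, between the minima at either end.

B: What about the geometry, beginning with the alkene?

A: The optimised structures give a C7-C3 distance of 1.33 Å at the reactant end, a C7-C3 distance of 1.36 Å at the transition state and a C7-C3 distance of 1.49 Å at the path's end.

B: And on the ring side of the radical carbon?

A: There the computed values are an N4-C5 distance of 1.37 Å at the reactant end, an N4-C5 distance of 1.38 Å in the transition structure and an N4-C5 distance of 1.46 Å at the end of the path.

B: That leaves the new bond.

A: The calculation returns C5-C7 of length 1.54 Å at the product end and a C5-C7 distance of 2.25 Å in the transition structure. The forecast of 2.30 Å for C5-C7 proved 0.05 Å too long. The potential mimics ωB97M-V/def2-TZVPD.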